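Let us put the structures on the board. On one side we have `C[C:1](C)=[S+:4][O-:7]`, with two methyl groups on C1, C1 double-bonded to S4, and O7 on S4. On the other side we have an alkyne, either `[CH:9]#[C:2]CC(C)(C)C` or `[CH:9]#[C:2]CC(=O)N(C)C`. In each alkyne, C9 is the terminal carbon with its hydrogen, and C2 carries a methylene. The varied group stands on that methylene: a tert-butyl group in one member, a dimethylcarbamoyl group in the other. We draw the tert-butyl case as `C[C:1](C)=[S+:4][O-:7].CC(C)(C)C[C:2]#[CH:9]>>CC(C)(C)C[C:2]1=[CH:9][O:7][S:4][C:1]1(C)C`. C1-C2 forms, O7-C9 forms, and the ring that closes holds five atoms: C1, C2, C9, O7 and S4. So the change sits one atom away from C2, and the varied group gains no bond.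

From the structures one would expect the dimethylcarbamoyl group to pull density out of the alkyne. The forecaster reasoned that this pull would make the triple bond a better acceptor for C1. It also pictured the carbonyl oxygen near S4 in a stabilizing contact. The tert-butyl group was thought to be weakly donating and should slow attack by C1. The forecaster concluded that the dimethylcarbamoyl member would have the lower barrier and that the distance of both groups from the reacting atoms should limit the gap.

What follows is electronic energy at ωB97M-V/def2-TZVP on geometries from B3LYP-D3(BJ)/def2-SVP in the gas phase wherever nothing else is named, with each barrier counted from the separated molecules. On the direction of the effect, the blind forecast that the dimethylcarbamoyl member would have the lower barrier holds: the barrier in electronic energy above the separated molecules at ωB97M-V/def2-TZVP//B3LYP-D3(BJ)/def2-SVP in the gas phase for the tert-butyl member, 25.8 kcal/mol, is higher than that for the dimethylcarbamoyl member, 24.2 kcal/mol. The blind forecast of 1.5 kcal/mol for the gap by which the dimethylcarbamoyl member would lie below the other, both barriers taken in electronic energy above the separated molecules at ωB97M-V/def2-TZVP//B3LYP-D3(BJ)/def2-SVP in the gas phase, came out 0.1 kcal/mol too small, which counts as a hit. Between our two members, the barrier in electronic energy above the separated molecules at ωB97M-V/def2-TZVP//B3LYP-D3(BJ)/def2-SVP in the gas phase of the tert-butyl member lies 1.6 kcal/mol above that of the dimethylcarbamoyl member.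

Now we look at the two transition states. The charges are IAO charges and the bond orders are of Wiberg's kind, in the IAO basis, at B3LYP-D3(BJ)/def2-SVP. The bond that stands nearest the change is C1-C2, and then we come to O7-C9. C1-C2 and O7-C9 are about equally far along at the transition state of the tert-butyl member, and O7-C9 and C1-C2 are about equally far along at the transition state of the dimethylcarbamoyl member. The transition state is early in both members. Setting the members side by side, the two members are about the same in the share of its change in bond order that C1-C2 has made, the share of its change in bond order that O7-C9 has made, the charge on C1, the charge on O7 and the charge on C9, all at the transition state.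

The atom that carries the methylene is C2, so we read its charge in each member. The tert-butyl member has a charge of -0.09 e on C2 at the transition state of the tert-butyl member. The dimethylcarbamoyl member has a charge of -0.11 e on C2 at the transition state of the dimethylcarbamoyl member.

The step ends in the rings `CC(C)(C)CC1=COSC1(C)C` and `CN(C)C(=O)CC1=COSC1(C)C`, and for these the reaction energy in electronic energy between the separate, relaxed molecules of the two sides at ωB97M-V/def2-TZVP//B3LYP-D3(BJ)/def2-SVP in the gas phase for the dimethylcarbamoyl member, -48.5 kcal/mol, is lower than that for the tert-butyl member, -43.4 kcal/mol. We close on the same two transition states, where the barrier in electronic energy above the separated molecules at B3LYP-D3(BJ)/def2-SVP in the gas phase for the tert-butyl member, 15.9 kcal/mol, is higher than that for the dimethylcarbamoyl member, 13.0 kcal/mol.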